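I read the drawing. `C[Se:5]c1ccc(F)cc1.C[C:1](=[O:4])[O:8][OH:2]>>C[Se@@:5](c1ccc(F)cc1)=[O:2].C[C:1]([OH:4])=[O:8]`. I take the left side atom by atom. Se5 carries a methyl group and a fluorophenyl ring, with the fluorine opposite selenium on that ring. The second molecule is the peracid. Its C1 carries a methyl group, the doubly bonded O4 and the singly bonded O8. O8 is bonded to O2, and O2 carries H2. Now the right side. Se5 keeps its methyl group and its ring and holds O2 as a doubly drawn oxygen. C1 keeps its methyl group, and the former H2 now sits on O4. So I count. Two bonds form: Se5-O2 and H2-O4. Two bonds break: O2-H2 and O2-O8. In the drawing O8-C1 rises to a double bond and C1-O4 drops to a single bond. I commit to that count. The step drawn here, read from left to right, is an oxidation of a selenide to the selenoxide by a peracid.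

I know what changes. I want to know how, and I need my terms fixed for that. What follows is electronic energy at B3LYP-D3(BJ)/def2-SVP in the gas phase, with each barrier counted from the complex of the two partners, wherever nothing else is named. Charges are IAO charges and bond orders are Wiberg bond orders in the IAO basis.

I go to O2 now, with Se5, O8 and H2 around it. Once 26% of the stretch of the path in which the bonds change lies behind, the electronic energy at B3LYP-D3(BJ)/def2-SVP in the gas phase has come to 11.9 kcal/mol above the complex of the two partners; Se5-O2 measures 2.40 Å (bond order 0.29), H2-O4 measures 1.73 Å (0.11), O2-H2 measures 1.00 Å (0.74), O2-O8 measures 1.68 Å (0.67).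

Where does the transition state lie? The transition state lies at 36% of the stretch of the path in which the bonds change. How high does it stand? The calculation gives a barrier of 12.5 kcal/mol at B3LYP-D3(BJ)/def2-SVP in the gas phase, in electronic energy, above the complex of the two partners. Beside it I put a barrier of 20.2 kcal/mol at ωB97M-V/def2-TZVP//B3LYP-D3(BJ)/def2-SVP in the gas phase, in electronic energy, above the complex of the two partners. How far have the bonds come at that saddle point? Judged by how far the bond changes have come at the transition state, 23% on average (under 40% early, over 60% late), the transition state is early; the per cent of the stretch says where it lies on the way, which is another measure. Which has moved further there, Se5-O2 or H2-O4? At the transition state, Se5-O2 is further along than H2-O4. And O2-O8 against O2-H2? At the transition state, O2-H2 is less advanced than O2-O8.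

Do the bonds change together or one after the other? Along the path O2-O8 changes before O2-H2. And Se5-O2 against H2-O4? Along the path Se5-O2 changes before H2-O4. At what point is O2-O8 half changed? O2-O8 is half changed at 42% of the stretch of the path in which the bonds change. And Se5-O2? Se5-O2 is half changed at 52% of that stretch. What does H2 do between O2 and O4? Along the path H2-O4 and O2-H2 change together. Where do those two bonds reach their midpoint? H2-O4 is half changed at 89% of the stretch of the path in which the bonds change, and O2-H2 is half changed at 89% of that stretch. Along the path the bonds change in one stage.

I turn to H2 again, with O4 on one side and O2 on the other. Once 100% of the stretch of the path in which the bonds change lies behind, the electronic energy at B3LYP-D3(BJ)/def2-SVP in the gas phase has come to 13.5 kcal/mol below the complex of the two partners; Se5-O2 measures 1.78 Å (bond order 1.06), H2-O4 measures 1.03 Å (0.65), O2-H2 measures 1.54 Å (0.20), O2-O8 measures 2.35 Å (0.03). From the point at 100% of that stretch the energy has 19.1 kcal/mol yet to fall to the minimum at the product end of the path. The step has a reaction energy of -32.6 kcal/mol at B3LYP-D3(BJ)/def2-SVP in the gas phase, in electronic energy, between the minima at the two ends of the path.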